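Which bonds have to be made here, and which have to give way? Read them off the drawing: `C=C[C:3]#[N+:2][O-:5].CC(C)N(C)[C:6]#[N:8]>>C=C[c:3]1[n:2][o:5][c:6](N(C)C(C)C)[n:8]1`. As drawn, from left to right, this step is a 1,3-dipolar cycloaddition of a nitrile oxide to a cyano group.

Who are the players? On the left you have the nitrile oxide, `C=C[C:3]#[N+:2][O-:5]`, with a formal positive charge on N2 and a formal negative charge on O5. Beside it stands the second reactant, `CC(C)N(C)[C:6]#[N:8]`, whose cyano group is made up of C6 and N8.

What sits at the reacting atoms? C3 carries a vinyl group. C6 carries an amino nitrogen, and that nitrogen bears a methyl group and an isopropyl group.

And what do you get on the right? One molecule, `C=C[c:3]1[n:2][o:5][c:6](N(C)C(C)C)[n:8]1`, an oxadiazole: a five-membered ring of C3, N2, O5, C6 and N8, with no formal charges drawn.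

Which bonds are new? Two of them: C3-N8 forms, joining the carbon of the nitrile oxide to the cyano nitrogen, and O5-C6 forms, joining the oxygen to the cyano carbon.

And which are gone? No pair of atoms bonded on the left stands apart on the right. What you lose are two triple bonds: C3-N2 and N8-C6 are each triple on the left, and each is a double bond once you write out the bonds of the ring.

The geometries, the harmonic frequencies and the energies all come from one level, B3LYP-D3(BJ)/def2-SVP in the gas phase; each reaction energy is the difference between the separate, relaxed molecules of the two sides: what the product side has, less what the reactant side has; in this class two molecules become one; 298.15 K, every species an ideal gas at 1 atm. This step's reaction energy is -63.6 kcal/mol in electronic energy and -45.9 kcal/mol in free energy: a correction of +17.7 kcal/mol. +14.5 kcal/mol is the entropy term by itself: two freely moving molecules have become one, which trades translation and rotation for vibration; the remaining +3.2 kcal/mol of the correction comes from zero-point energy and thermal enthalpy. Over 22,021 computed steps of every class in which two molecules become one (up to 28 non-hydrogen atoms), the corrections centre on a median of +18.1 kcal/mol, with four in five between +16.1 kcal/mol and +19.7 kcal/mol; where no class is known, add 18.1 kcal/mol to the electronic reaction energy and keep a margin of 2.0 kcal/mol. The margin is too narrow for some kinds of joining, though, whose correction is only about 15 kcal/mol. The 66 steps counted for this class have their median correction at +17.4 kcal/mol, and four in five of the corrections lie between +16.2 kcal/mol and +18.4 kcal/mol; the step told here stands inside that range. The finer rule puts the reaction energy in free energy of a further step of the class at its electronic reaction energy plus 17.4 kcal/mol, margin 1.2 kcal/mol, as far as that range reaches from the median; the two margins come from how far the corrections scatter; the error of the level itself is in neither. This step by the coarser rule: -45.5 kcal/mol, against -45.9 kcal/mol from the calculation, a gap of 0.4 kcal/mol, inside that rule's margin of 2.0 kcal/mol. The class's rule, worked likewise: -63.6 kcal/mol plus 17.4 kcal/mol gives -46.2 kcal/mol, 0.3 kcal/mol from the computed -45.9 kcal/mol, inside the class's margin of 1.2 kcal/mol; the nearer estimate is the class's.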